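A: Start at the reactant end of the path, with the step as drawn: `Clc1ccccc1-c1ccc[n:3][c:7]1[N:2]=[N+:6]=[N-:4]>>Clc1ccccc1-c1ccc[n:3]2[n:4][n:6][n:2][c:7]12`. As drawn, from left to right, this step is an azide-tetrazole ring closure.

B: Take me through the reactant as it stands at that end.

A: It has a six-membered ring with one ring nitrogen, N3. Next to N3 stands C7, and C7 carries the azide chain. That chain runs N2, N6, N4: N2 is bonded to C7, N6 bears the formal positive charge, and N4 is the terminal atom with the formal negative charge. The drawing has double bonds from N2 to N6 and from N6 to N4. The carbon on the other side of C7 carries a chlorophenyl ring, and that ring is drawn alike on both sides of the reaction.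

B: Now the product side.

A: There the chain has become part of a five-membered ring of four nitrogens and one carbon, fused to the six-membered ring. Going round the new ring, N3 is bonded to N4, N4 to N6, N6 to N2, N2 to C7, and C7 back to N3. N3-N4 forms; it is the one bond that the drawing adds.

B: In what terms do the numbers come?

A: Energies are given in electronic energy at B3LYP-D3(BJ)/def2-SVP in the gas phase, unless something else is named, and a barrier is counted from the minimum at the reactant end of the path. The bond orders are of Wiberg's kind, in the IAO basis.

B: Show me N3 and N4 on the path.

A: Look at N3-N4: 4% into the stretch of the path in which the bonds change, the electronic energy at B3LYP-D3(BJ)/def2-SVP in the gas phase stands at 14.4 kcal/mol above the minimum at the reactant end of the path; N3-N4 is 2.43 Å long (bond order 0.10).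

B: Where does the transition state lie?

A: The transition state comes at 46% of the stretch of the path in which the bonds change. Judged by how far the bond changes have come, the transition state is early.

B: How high is the barrier?

A: The path carries a barrier of 19.9 kcal/mol in electronic energy above the minimum at the reactant end of the path at B3LYP-D3(BJ)/def2-SVP in the gas phase, and beside it stands a barrier of 19.9 kcal/mol in electronic energy above the minimum at the reactant end of the path at ωB97M-V/def2-TZVP//B3LYP-D3(BJ)/def2-SVP in the gas phase.

B: How long is N3-N4 at the next point?

A: 50% into the stretch of the path in which the bonds change, the electronic energy at B3LYP-D3(BJ)/def2-SVP in the gas phase stands at 19.9 kcal/mol above the minimum at the reactant end of the path; N3-N4 is 1.96 Å long (bond order 0.48). The point at 50% of that stretch is not the path's end: its energy stands 19.9 kcal/mol above the minimum at the product end of the path. The calculation finds a 0.0 kcal/mol reaction energy in electronic energy between the minima at the two ends of the path at B3LYP-D3(BJ)/def2-SVP in the gas phase.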